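Start with the groups on the reacting atoms. In `COC(=O)[C:3](C#N)=[N+:1]=[N-:7]` the carbon C3 carries a methyl ester group and a cyano group, and it is joined to N1, which bears a formal positive charge. N1 is joined in turn to the terminal nitrogen N7, which bears a formal negative charge. In `CS[CH:8]=[CH2:5]` the carbon C8 carries a methylthio group and one hydrogen, while C5 is an unsubstituted methylene end.

Which bonds must change to reach `COC(=O)[C@@:3]1(C#N)[N:1]=[N:7][C@H:8](SC)[CH2:5]1`? C3-C5 forms and N7-C8 forms. C3-N1 drops to a single bond, and C5-C8 drops to a single bond. The product as drawn holds a ring of five members, in which the carbon with the ester and cyano groups and the carbon with the methylthio group both stand next to the methylene carbon.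

What does the arrangement look like at the top of the path? At the saddle point the reacting atoms C3, N1, N7, C8 and C5 form a ring of five atoms, and the ester carbonyl group is s-cis to the reacting C3-N1 double bond. This structure and the minima on both sides were optimised at B3LYP-D3(BJ)/def2-SVP in the gas phase. Every other level named below is a single point on those optimised structures.

How high is the barrier, and how does its value depend on the level that evaluates it? A convention is needed at this point: what follows is electronic energy at B3LYP-D3(BJ)/def2-SVP in the gas phase wherever nothing else is named, with each barrier counted from the separated molecules.

What does the change to the same functional name with another basis set, and with the added correction left out, do to the number? According to the single points, going from B3LYP-D3(BJ)/def2-SVP to B3LYP/6-31G(d)//B3LYP-D3(BJ)/def2-SVP, in electronic energy in the gas phase, raises the barrier, counted from the separated molecules, by 6.3 kcal/mol.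

And the change to the remaining level? Here going from B3LYP-D3(BJ)/def2-SVP to ωB97M-V/def2-TZVP//B3LYP-D3(BJ)/def2-SVP, in electronic energy in the gas phase, raises the barrier, counted from the separated molecules, by 4.9 kcal/mol.

Which barriers stand behind these two shifts? Set side by side for this one saddle point, with the saddle point and the minima on both sides kept as optimised at B3LYP-D3(BJ)/def2-SVP, the barrier in electronic energy above the separated molecules in the gas phase comes to 15.8 kcal/mol at B3LYP-D3(BJ)/def2-SVP, 22.2 kcal/mol at B3LYP/6-31G(d) and 20.7 kcal/mol at ωB97M-V/def2-TZVP.

What of the energy of the whole step, from the two molecules to the ring product? The geometry's own level yields a reaction energy of -24.8 kcal/mol in electronic energy between the separate, relaxed molecules of the two sides at B3LYP-D3(BJ)/def2-SVP in the gas phase. The next single point comes to a reaction energy of -20.3 kcal/mol in electronic energy between the separate, relaxed molecules of the two sides at B3LYP/6-31G(d)//B3LYP-D3(BJ)/def2-SVP in the gas phase. For the third level the computed value is a reaction energy of -30.1 kcal/mol in electronic energy between the separate, relaxed molecules of the two sides at ωB97M-V/def2-TZVP//B3LYP-D3(BJ)/def2-SVP in the gas phase.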